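For the step `C[N+:2](=[CH2:7])[CH2-:3].c1csc([C:8]#[CH:6])c1>>C[N:2]1[CH2:7][CH:6]=[C:8](c2cccs2)[CH2:3]1`, how high is the barrier, how long are the two forming bonds at the transition state, and how far along the path does that transition state lie?

The forecaster thought that the molecule bearing N2 should be a strongly nucleophilic dipole with a high-lying filled orbital. The step drawn here, read from left to right, is a 1,3-dipolar cycloaddition of an azomethine ylide to an alkyne. Partner A is `[CH2:7]=[N+:2]([CH2-:3])C`, which bears N2, C3 and C7, and partner B is `[CH:6]#[C:8]c1cccs1`, which bears C6 and C8. The drawn structures call for two new bonds, C7-C6 and C3-C8, and these close a ring through N2. The thiophene ring stands on C8, and C6 carries one hydrogen. The triple bond C6-C8 becomes the double bond of the product, and the double bond C7-N2 becomes a single bond.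

The forecaster reasoned that the filled orbital of partner A should interact mainly with the empty orbital of partner B. It reasoned that this empty orbital should have its larger lobe on C6. The forecaster thought that the thiophene ring should ease any negative character developing on C8. The forecaster concluded that C7-C6 should be clearly shorter than C3-C8 at the transition state, with both bonds still long. The forecaster expected a low yet appreciable barrier from a high-lying dipole meeting an alkyne only mildly activated by conjugation. It thought that the step should be strongly exothermic, and it concluded that the transition state should lie early on the path.

Now to the calculation. Unless something else is named, barriers are counted from the complex of the two partners and given in electronic energy, in the gas phase, at ωB97M-V/def2-TZVP//B3LYP-D3(BJ)/def2-SVP. The path runs in one stage, and its saddle point has a single imaginary frequency of 243i cm-1. Of the stretching of the two forming bonds in the imaginary mode, C7-C6 makes up 68%, and of the stretching of the two forming bonds in the imaginary mode, C3-C8 makes up 32%.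

How high is the saddle point? On the geometries optimised at B3LYP-D3(BJ)/def2-SVP, the saddle point's and those of the minima on both sides, the barrier in electronic energy above the complex of the two partners in the gas phase comes to 2.3 kcal/mol at B3LYP-D3(BJ)/def2-SVP, 2.2 kcal/mol at B3LYP/6-31G(d), 4.1 kcal/mol at ωB97X-D/6-311+G(d,p), 4.6 kcal/mol at ωB97X-D/def2-TZVP and 3.7 kcal/mol at ωB97M-V/def2-TZVP. On the height of the barrier, the blind forecast of 12.0 kcal/mol for the barrier in electronic energy above the complex of the two partners at ωB97M-V/def2-TZVP//B3LYP-D3(BJ)/def2-SVP in the gas phase lies 8.3 kcal/mol over the calculated value. Seen from end to end, the step has a reaction energy that comes to -83.8 kcal/mol in electronic energy between the minima at the two ends of the path at ωB97M-V/def2-TZVP//B3LYP-D3(BJ)/def2-SVP in the gas phase. What happens to the climb in a continuum medium? The barrier, counted from the separated molecules, rises by 1.5 kcal/mol on the way from the gas phase into a conductor-like polarizable continuum model of acetonitrile, at B3LYP-D3(BJ)/def2-SVP, in electronic energy. Next, the barrier, counted from the separated molecules, moves by 0.9 kcal/mol on the way from the gas phase into a conductor-like polarizable continuum model of toluene, at B3LYP-D3(BJ)/def2-SVP, in electronic energy: the two values count as about the same.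

Now the geometry of the saddle point. The optimised structure there has C7-C6 measuring 2.45 Å at the transition state. The forecast of 2.20 Å for C7-C6 is 0.25 Å shorter than the calculated value. For the other new bond the same structure has C3-C8 measuring 2.66 Å. The forecast of 2.42 Å for C3-C8 is 0.24 Å shorter than the calculated value. At the product end of the path the ring has C7-C6 measuring 1.50 Å at the product end of the path and C3-C8 measuring 1.51 Å.

For the bonding at the saddle point, the charges are IAO charges and the bond orders are of Wiberg's kind, in the IAO basis, at B3LYP-D3(BJ)/def2-SVP. How far have the bonds come there? The two forming bonds show a bond order of 0.22 for C7-C6 at the transition state and a bond order of 0.14 for C3-C8. Bonds already present in the partners show a bond order of 2.58 for C6-C8, a bond order of 1.32 for C7-N2 and a bond order of 1.40 for N2-C3. C7-C6 stands at 19% of its change in bond order, and C3-C8 stands at 12% of its change in bond order. On average the two forming bonds stand at 16% of their change in bond order. The blind forecast that the transition state would be early holds: the transition state is early.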